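`CC(C)[C:9]#[N+:10][C-:2](C)[CH:4]=[C:6](C)[CH3:8]>>CC(C)/[CH:9]=[N:10]/[C:2](C)=[CH:4]\[C:6](C)=[CH2:8]`

`C[C:6]([CH3:8])=[CH:4][C-:2](C)[N+:10]#[C:9]C#N>>C[C:6](=[CH2:8])/[CH:4]=[C:2](C)\[N:10]=[CH:9]\C#N`

As drawn, from left to right, either reaction is a [1,6] shift of hydrogen from a methyl group, cis to the dipole on the far carbon of the vinyl group, to the nitrile carbon of a C-vinyl nitrile ylide, giving a 2-azatriene.

The single change between the two structures is the group on C9: an isopropyl group in the isopropyl member, a cyano group in the cyano member. The rest of the drawing is identical in both. C9 is triply bonded to N10, which carries the positive charge; N10 is bonded to C2, which carries the negative charge and a methyl group. From C2 the chain runs to C4, a carbon with one hydrogen, and C4 is doubly bonded to C6, which bears two methyl groups. The carbon of one of these methyl groups is C8, and C8 holds H8. In both reactions the H8-C9 bond forms and the H8-C8 bond breaks. C8-C6 rises to a double bond, C6-C4 drops to a single bond and C4-C2 rises to a double bond. The varied group sits directly on C9, an atom that gains a bond. Each product is neutral as drawn, with N10 doubly bonded to C9, and C9 now carries the former H8 beside the group that names its member.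

For either member a barrier is the height above the reactant at its lowest located minimum; the energies in both media rest on the geometries optimised in the gas phase; a gap is called only where it is larger than 1.0 kcal/mol; every barrier below is an electronic energy at B3LYP-D3(BJ)/def2-SVP.

In the gas phase the calculation gives 10.8 kcal/mol for the isopropyl member and 13.2 kcal/mol for the cyano member: the two lie 2.4 kcal/mol apart, and the isopropyl member has the lower barrier.

In a conductor-like polarizable continuum model of toluene one finds a barrier of 11.4 kcal/mol for the isopropyl member and of 14.0 kcal/mol for the cyano member; between the two lies a gap of 2.6 kcal/mol, the isopropyl member being the lower.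

Between the gas phase and the conductor-like model of toluene the two barriers move by +0.6 kcal/mol (the isopropyl member) and +0.8 kcal/mol (the cyano member); with its sign, as the cyano member's barrier less the isopropyl member's, the gap reads +2.4 kcal/mol and then +2.6 kcal/mol: a move of 0.2 kcal/mol.

Over 123 counted pairs, made of 113 reactions of this class, a single barrier moves by a median of 0.6 kcal/mol, the gap of a pair by a median of 0.1 kcal/mol, signs left aside; eight of ten gaps stay within 0.3 kcal/mol; of the 40 pairs with a called gap in the gas phase the order is the same in the conductor-like model of toluene for 35, the other way round for none and too close to call for 5; this pair is one of those counted.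

Should a further pair of this class come up, the estimate of the gap in the conductor-like model of toluene is the gap in the gas phase, to within 0.3 kcal/mol in eight cases of ten; a barrier by itself moves by 0.6 kcal/mol in the median, at least twice as far as a gap (0.1 kcal/mol); what is counted is what the change of medium does to a pair's gap, not the error of the continuum model.

Worked on this pair: a move of 0.2 kcal/mol, within the allowance of 0.3 kcal/mol; the order of the two holds, with the isopropyl member the lower in the gas phase as in the conductor-like model of toluene.

How often such an estimate holds was counted on some computed cases of the class; for further cases it may hold less often.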